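For the step `C[C:4]1([OH:5])C[CH2:7]1.O=C[CH:3]=[O:6]>>C[C:4](C[CH2:7][CH:3](C=O)[OH:6])=[O:5]`, which bonds have to be made and broken, and how large is its barrier? A carbon-carbon bond forms, a hydrogen-oxygen bond forms, a carbon-carbon bond breaks, a hydrogen-oxygen bond breaks, a carbon-oxygen single bond becomes a double bond and a carbon-oxygen double bond becomes a single bond: this pattern the step shares with the other members of its class, steps that start from two molecules, all from a public data set, all recomputed alike. For the class it counts which bonds change and which of them share an atom, nothing else in the molecules; no member has more than 10 non-hydrogen atoms. The bonds to be made are C7-C3 and O6-H5, and the bonds to be broken are C4-C7 and O5-H5. C4-O5 rises to a double bond, and C3-O6 drops to a single bond. One reactant, `C[C:4]1([OH:5])C[CH2:7]1`, is a cyclopropanol: its three-membered ring holds C4, C7 and one unlabelled methylene carbon. C4 bears a methyl group and the hydroxyl group made up of O5 and H5, and C7 is a ring methylene. The other reactant, `O=C[CH:3]=[O:6]`, is glyoxal, two aldehyde groups joined carbon to carbon. C3 is the carbon of one of them: it is doubly bonded to O6 and carries one hydrogen and the other aldehyde group. At the saddle point, C4, O5, H5, O6, C3 and C7 form a ring of six atoms. The product, `C[C:4](=[O:5])C[CH2:7][CH:3]([OH:6])C=O`, is an open chain: C4 is now a ketone carbon bearing the methyl group, C7 is a methylene link to C3, and C3 carries a hydroxyl group made up of O6 and the former H5 beside its aldehyde group and its hydrogen. On geometries from B3LYP-D3(BJ)/def2-SVP throughout: electronic energies in the gas phase, with barriers from the separated molecules. This step's barrier reads 14.1 kcal/mol at B3LYP-D3(BJ)/def2-SVP and 21.9 kcal/mol at ωB97M-V/def2-TZVP, a move by +7.8 kcal/mol. Its class, 119 steps computed alike, has a median of +9.9 kcal/mol for that change, with eight of ten from +7.4 kcal/mol to +12.7 kcal/mol: this step lies inside that span. What carries over to a next step computed alike is the barrier at B3LYP-D3(BJ)/def2-SVP plus the class's median, with an allowance of 2.8 kcal/mol, as an estimate of the barrier at ωB97M-V/def2-TZVP: in the class itself that held for eight of ten or more of the steps. 7.8 kcal/mol is this step's miss with nothing added, 2.1 kcal/mol its miss with the median added (14.1 kcal/mol gives 24.0 kcal/mol, against 21.9 kcal/mol at ωB97M-V/def2-TZVP); the second is within the allowance. This step belongs to the 119 steps counted.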